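`O=[S:9]1(=O)[CH2:5][C:7](c2ccccc2)=[C:3](c2ncco2)[CH2:2]1>>O=[S:9]=O.c1ccc([C:7](=[CH2:5])[C:3](c2ncco2)=[CH2:2])cc1`

`COC(=O)[C:3]1=[C:7](c2ccccc2)[CH2:5][S:9](=O)(=O)[CH2:2]1>>COC(=O)[C:3]([C:7](c1ccccc1)=[CH2:5])=[CH2:2].O=[S:9]=O`

As drawn, from left to right, either reaction is a cheletropic loss of sulfur dioxide from a 3-sulfolene to a diene.

In the oxazol-2-yl member and the methoxycarbonyl member alike, the reactant is a five-membered ring of one sulfur atom and four carbon atoms, and the sulfur carries two doubly bonded oxygen atoms. Round the ring, S9 is bonded to the methylene carbon C5, C5 to C7, C7 by the ring's double bond to C3, C3 to the methylene carbon C2, and C2 back to S9. C7 bears a phenyl group in both members. The same two bonds break in both: C5-S9 and C2-S9, the two ring bonds to sulfur. C5-C7 rises to a double bond, C3-C2 rises to a double bond, and C7-C3 drops to a single bond. The products are sulfur dioxide and an open-chain diene with C5 and C2 as its methylene ends.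

The one change lies on C3. The oxazol-2-yl member carries there an oxazole ring, joined through the carbon that stands between the ring's nitrogen and oxygen; the methoxycarbonyl member carries a methyl ester, joined through its carbonyl carbon. C3 is itself a reacting atom: it keeps all its neighbours, while its bonds to C7 and C2 change order. It is bonded directly to C2, one of the two carbons that lose their bond to sulfur, and it stands two bonds from S9. In the diene the group remains on C3, next to the phenyl-bearing C7.

The zero of both barriers is the reactant at its lowest located minimum; one set of geometries, from B3LYP-D3(BJ)/def2-SVP, serves both kinds of energy, and the harmonic frequencies come from there too; which barrier is the lower is said only for gaps over 1.0 kcal/mol; the numbers compared are barriers at B3LYP-D3(BJ)/def2-SVP in the gas phase; to get the zero-point-corrected energy, the harmonic vibrations' zero-point energy is added to the electronic energy.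

For the oxazol-2-yl member the barrier in electronic energy is 21.0 kcal/mol, for the methoxycarbonyl member it is 19.9 kcal/mol; the gap is 1.1 kcal/mol, and the lower barrier is the methoxycarbonyl member's.

The oxazol-2-yl member's barrier stands at 19.0 kcal/mol and the methoxycarbonyl member's at 17.8 kcal/mol in the zero-point-corrected energy: the two lie 1.2 kcal/mol apart, and the methoxycarbonyl member has the lower barrier.

The change from electronic energy to the zero-point-corrected energy moves the oxazol-2-yl member's barrier by -2.0 kcal/mol and the methoxycarbonyl member's by -2.1 kcal/mol: the gap (the methoxycarbonyl member's barrier less the oxazol-2-yl member's) goes from -1.1 kcal/mol to -1.2 kcal/mol and so moves by 0.1 kcal/mol.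

Over 397 counted pairs, made of 293 reactions of this class, a single barrier moves by a median of 1.9 kcal/mol, the gap of a pair by a median of 0.2 kcal/mol, signs left aside; eight of ten gaps keep within 0.3 kcal/mol; among the 225 pairs with a called gap in electronic energy the order is the same in the zero-point-corrected energy for 211, the other way round for none and too close to call for 14; this pair is one of those counted.

Turning to a further pair of the class, the gap in the zero-point-corrected energy is estimated as the gap in electronic energy, plus or minus 0.3 kcal/mol in eight cases of ten; the barriers themselves move at least twice as far: 1.9 kcal/mol in the median against 0.2 kcal/mol; none of these numbers says how accurate the harmonic treatment is.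

The gap of this pair moves by 0.1 kcal/mol, which lies within the 0.3 kcal/mol of eight in ten; the order of the two holds, with the methoxycarbonyl member the lower in electronic energy as in the zero-point-corrected energy.

How often such an estimate holds was counted on some computed cases of the class; for further cases it may hold less often.

The electronic barriers are better taken from ωB97M-V/def2-TZVP, which on the same geometries gives 36.4 kcal/mol for the oxazol-2-yl member and 33.3 kcal/mol for the methoxycarbonyl member.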